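`COC[C@H:2]([CH3:5])[O:4][C:9](C)=[O:1]`

The ring in which the bonds change has six atoms, H5, C5, C2, O4, C9 and O1, all but the hydrogen labelled in the reaction `COC[C@H:2]([CH3:5])[O:4][C:9](C)=[O:1]>>COC[CH:2]=[CH2:5].C[C:9](=[O:4])[OH:1]`. As drawn, from left to right, this step is an ester pyrolysis (syn elimination of an acid from a carboxylic or carbonic ester). On the left stands one molecule, `COC[C@H:2]([CH3:5])[O:4][C:9](C)=[O:1]`, the acetate ester of a secondary alcohol. Its ester oxygen O4 joins the acyl carbon C9 to the secondary carbon C2, and O1 is the carbonyl oxygen on C9. C2 is a stereocentre bearing a methoxymethyl group; C5 is the methyl carbon on C2, and H5 is one of the hydrogens of that methyl group. On the right stand two molecules: `COC[CH:2]=[CH2:5]`, allyl methyl ether, and `C[C:9](=[O:4])[OH:1]`, acetic acid. The new bond on the product side is H5-O1, which makes O1 the hydroxyl oxygen of the acid. Gone are H5-C5 and C2-O4. C5-C2 rises to a double bond, and the configuration drawn at C2 is lost. O4-C9 rises to a double bond, which makes O4 the carbonyl oxygen of the acid, and C9-O1 drops to a single bond. The level is B3LYP-D3(BJ)/def2-SVP in the gas phase, for geometries and harmonic frequencies too; the class is one in which one molecule becomes two; the two reaction energies told here are taken between the separate, relaxed molecules of the two sides, as the product side's energy less the reactant side's; free energies are for ideal gases at 298.15 K, each species at 1 atm. This step has an electronic reaction energy of 24.4 kcal/mol; in free energy it stands at 8.9 kcal/mol: a correction of -15.5 kcal/mol. -13.1 kcal/mol is the entropy term by itself: splitting one molecule into two trades vibration for translation and rotation; zero-point energy and thermal enthalpy make up the other -2.4 kcal/mol of the correction. Across all classes, over 8,144 computed steps in which one molecule becomes two (none larger than 24 non-hydrogen atoms), -15.1 kcal/mol is the median correction, and from -17.1 kcal/mol to -13.3 kcal/mol lie four in five; where no class is known, take 15.1 kcal/mol off the electronic reaction energy and keep a margin of 2.0 kcal/mol. The margin is too narrow for some kinds of splitting, though, which take off about 18 kcal/mol. Within the class, over 226 counted steps, the correction has its median at -14.9 kcal/mol; -15.9 kcal/mol to -14.0 kcal/mol holds four of five; this step lies inside that range. The finer rule puts the reaction energy in free energy of a further step of the class at its electronic reaction energy less 14.9 kcal/mol, margin 1.0 kcal/mol, as far as that range reaches from the median; the margins told here describe the correction's spread, not the reaction energy's accuracy. For this step the coarser estimate is 9.3 kcal/mol, the computed value 8.9 kcal/mol: 0.4 kcal/mol away, inside the coarser rule's margin of 2.0 kcal/mol. The class's rule, worked likewise: 24.4 kcal/mol less 14.9 kcal/mol gives 9.5 kcal/mol, 0.6 kcal/mol from the computed 8.9 kcal/mol, inside the class's margin of 1.0 kcal/mol; the nearer estimate is the coarser one.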